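`O=[N+]([O-])c1cccc([C:2](=[O:8])/[CH:6]=[CH:7]\[O:5][SiH3:1])c1`

Take the two bonds this reaction asks for, O8-Si1 to be made and O5-Si1 to be broken: `O=[N+]([O-])c1cccc([C:2](=[O:8])/[CH:6]=[CH:7]\[O:5][SiH3:1])c1>>O=[N+]([O-])c1cccc(/[C:2]([O:8][SiH3:1])=[CH:6]/[CH:7]=[O:5])c1`. The step drawn here, read from left to right, is a 1,5-shift of a silyl group between the two oxygens of a silyl enol ether of a 1,3-dicarbonyl compound.

Now read the drawing with me, atom by atom. On the left, Si1 sits on O5, O5 is bonded to C7, C7 is doubly bonded to C6, C6 is joined to C2, and C2 is doubly bonded to O8. You are looking at a chain of five atoms with the silyl group at one end. C2 also carries the ring with the nitro group. On the right, you find the same chain with the silyl group at its other end: Si1 sits on O8, and O5 is now a carbonyl oxygen on C7. So the carbonyl group has moved from C2 to C7, and the silyl group has moved from O5 to O8. Write down what that does to the chain: C2-C6 rises to a double bond, C7-O5 rises to a double bond, O8-C2 drops to a single bond and C6-C7 drops to a single bond. The ring with the nitro group and the three hydrogens on Si1 are drawn alike on both sides.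

You need two conventions for what comes next. For all the energies here, the level is B3LYP-D3(BJ)/def2-SVP in the gas phase and the energies are given in electronic energy, unless something else is named; a barrier is counted from the minimum at the reactant end of the path. Also, by bond order is meant the Wiberg bond order in the IAO basis, by charge the IAO charge.

Now let us walk along the path from the reactant end, and I want your eyes on Si1. The path runs in one stage. Where on that path does the transition state lie? The transition state comes at 58% of the stretch of the path in which the bonds change. Now put the two bonds at Si1, O8-Si1 and O5-Si1, side by side: 58% into the stretch of the path in which the bonds change, the electronic energy at B3LYP-D3(BJ)/def2-SVP in the gas phase stands at 6.0 kcal/mol above the minimum at the reactant end of the path; O8-Si1 is 1.91 Å long (bond order 0.46), O5-Si1 is 1.90 Å long (0.47).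

How high is the barrier? The climb comes out as a 6.0 kcal/mol barrier in electronic energy above the minimum at the reactant end of the path at B3LYP-D3(BJ)/def2-SVP in the gas phase. Right beside it stands a 6.2 kcal/mol barrier in electronic energy above the minimum at the reactant end of the path at ωB97M-V/def2-TZVP//B3LYP-D3(BJ)/def2-SVP in the gas phase.

How far has the pair O8-Si1 and O5-Si1 come at the transition state? The two forming and breaking bonds have made 50% of their change in bond order at the transition state, on average: by that measure (under 40% early, over 60% late) it is central; where it lies on the way, in per cent of the stretch, is another measure.

Then go on along the path and look at O8-Si1 and O5-Si1 again: 99% into the stretch of the path in which the bonds change, the electronic energy at B3LYP-D3(BJ)/def2-SVP in the gas phase stands at 1.4 kcal/mol above the minimum at the reactant end of the path; O8-Si1 is 1.74 Å long (bond order 0.67), O5-Si1 is 2.33 Å long (0.17). The step as drawn carries a reaction energy in electronic energy between the minima at the two ends of the path at B3LYP-D3(BJ)/def2-SVP in the gas phase that comes to 1.2 kcal/mol.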